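Start with the drawing, and read off what sits on each reacting atom: `[H]/N=[C:7]1/[C:6](=O)NN[C:2]1=[CH2:8]>>[H]/N=[C:7]1\[CH2:8][C:2]12NN[C:6]2=O`. A class means here the same pattern of bonds that form, break or change their order, between the same elements; its members are steps of two public data sets, computed anew. What do you see on the left? You see a five-membered ring made of C2, C7, C6 and two nitrogens, and those two nitrogens are bonded to each other, each carrying one hydrogen. C7 bears the imine group, whose nitrogen also carries one hydrogen. Right beside it, C6 is a carbonyl carbon: it has its oxygen on a double bond and one ring nitrogen as its other neighbour, so that stretch of the ring is an amide. C2 carries the second ring nitrogen and, outside the ring, the methylene end C8, joined to it by a double bond. C8 bears two hydrogens and no other group. So which atoms react? You have four carbons: C2, C6, C7 and C8.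

Which bonds change? Take the ring edge between the carbonyl carbon and the imine carbon: C6-C7 breaks. The carbonyl carbon gets a new partner, as C6-C2 forms. At the methylene end, C7-C8 forms, and C2-C8 drops to a single bond. At the saddle point the reacting atoms form a ring of four atoms.

And what is new in the product? You now have a three-membered ring of C2, C7 and C8, with the imine group on C7. You also have a four-membered ring of C2, C6 and the two nitrogens, with the carbonyl group on C6. The two rings share C2, a spiro centre whose four bonds all lie in rings.

Counted from the minimum at the reactant end of the path: electronic energies, gas phase, geometries from B3LYP-D3(BJ)/def2-SVP throughout. This step's barrier reads 96.9 kcal/mol at M06-2X/def2-TZVP and 98.1 kcal/mol at ωB97M-V/def2-TZVP, a move by +1.2 kcal/mol. For that change the class's median is +0.8 kcal/mol over 256 steps computed alike; eight of ten lie between -0.4 kcal/mol and +2.1 kcal/mol; this step lies inside that span. A next step of this class computed alike: its barrier at M06-2X/def2-TZVP plus the class's median, give or take 1.3 kcal/mol, is what to expect at ωB97M-V/def2-TZVP: it held in eight of ten or more of these steps. On this step itself 96.9 kcal/mol with the median added gives 97.7 kcal/mol, 0.4 kcal/mol from the 98.1 kcal/mol at ωB97M-V/def2-TZVP: within that allowance; with nothing added the two barriers lie 1.2 kcal/mol apart; this step is one of the 256 steps counted.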